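Take nothing on trust; begin with what is drawn. The reactant `C[C@:3]1([O+:7]=[CH2:1])[C-:2]=[N:8]1` is a three-membered ring made of C3, C2 and N8. C3 carries a methyl group and, through O7, a methylene unit C1. O7 bears a formal positive charge and is drawn with a double bond to C1; C2 bears a formal negative charge and is drawn with a double bond to N8. The products are `[O:7]=[CH2:1]` and `C[C:3]1=[C:2]=[N:8]1`, so the ring stays closed and the oxygen fragment leaves.

Which bonds have to change for that? As drawn, C3-O7 breaks, and this is the only link between the two product fragments. Within the ring, C3-C2 rises to a double bond. No new bond forms. The formal charges on O7 and C2 are both gone in the products.

That leaves several things to be known. How long is C3-O7 at the top of the path, and what is left of its bond order there? Where on the path does the top lie? How high is it? And where do the atoms stand when the bond changes are all but over?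

Two conventions have to be fixed beforehand. For anything said on how strongly two atoms are held, the bond orders are of Wiberg's kind, in the IAO basis. For the energies, the level is B3LYP-D3(BJ)/def2-SVP in the gas phase and the energies are given in electronic energy, unless something else is named; a barrier is counted from the minimum at the reactant end of the path.

Does the change come in separate episodes? Along the path the bonds change in one stage. With that settled, the bond to watch is the one to the leaving oxygen. Where does it pass the midpoint of its own change? In the calculation, C3-O7 reaches half of its change at 31% of the stretch of the path in which the bonds change.

Now to the saddle point itself. Its place has to be known, and the transition state lies at 32% of that stretch. What does the link between the ring carbon and the oxygen look like at that place? Followed along the computed path, at 32% of the stretch of the path in which the bonds change the electronic energy at B3LYP-D3(BJ)/def2-SVP in the gas phase is 7.7 kcal/mol above the minimum at the reactant end of the path, with C3-O7 at 1.73 Å (bond order 0.50). How is such a saddle point to be classed? Judged by how far the bond changes have come, the transition state is central.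

The height is the next thing a sceptic asks for, and asks for twice. On the path's own surface the step has a barrier of 7.7 kcal/mol in electronic energy above the minimum at the reactant end of the path at B3LYP-D3(BJ)/def2-SVP in the gas phase. Does a second method, applied to the same geometries, give the same figure? It returns a barrier of 1.6 kcal/mol in electronic energy above the minimum at the reactant end of the path at ωB97M-V/def2-TZVP//B3LYP-D3(BJ)/def2-SVP in the gas phase.

What remains is the product end. The thing to look at there is the separation between the ring and the departing carbonyl fragment, and the energy that goes with it. Close to the end of the bond changes, at 95% of the stretch of the path in which the bonds change the electronic energy at B3LYP-D3(BJ)/def2-SVP in the gas phase is 3.2 kcal/mol below the minimum at the reactant end of the path, with C3-O7 at 2.35 Å (bond order 0.07).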